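Two bonds have to be made and none broken in `C[N-:6][N+:4]#[C:3]c1ccc(F)cc1.Br[C:1]#[CH:5]>>C[n:6]1[n:4][c:3](-c2ccc(F)cc2)[cH:5][c:1]1Br`: C3-C5 and N6-C1. As drawn, from left to right, this step is a 1,3-dipolar cycloaddition of a nitrile imine to an alkyne. In `C[N-:6][N+:4]#[C:3]c1ccc(F)cc1` the chain of reacting atoms runs from N6 through N4 to C3. N6 carries a methyl group and a formal negative charge, N4 carries a formal positive charge, and C3 carries a para-fluorophenyl group and is triply bonded to N4. The other reactant, `[CH:5]#[C:1]Br`, is bromoacetylene, with the triple bond C5-C1, bromine on C1 and hydrogen on C5. The new bond C3-C5 joins the aryl-bearing carbon to the hydrogen-bearing alkyne carbon, and the new bond N6-C1 joins the methyl-bearing nitrogen to the bromine-bearing carbon. The product, `C[n:6]1[n:4][c:3](-c2ccc(F)cc2)[cH:5][c:1]1Br`, is a pyrazole, a ring of five atoms in the sequence N6, N4, C3, C5, C1. In this ring C3-N4 and C5-C1, drawn as triple bonds in the reactants, are ring bonds alongside N4-N6, and the formal charges of N4 and N6 are gone. Each barrier stands above the separated molecules; the geometries are those optimised in the gas phase, and a solvent model enters by single-point energies on them; the barriers told here are electronic energies, all at B3LYP-D3(BJ)/def2-SVP. This step's barrier is 3.3 kcal/mol in the gas phase and 3.9 kcal/mol in a conductor-like polarizable continuum model of toluene, and the shift is +0.6 kcal/mol. Taking the 341 counted steps of the class together, the same change of medium shifts the barrier by +1.2 kcal/mol in the median, and by +0.8 kcal/mol to +1.7 kcal/mol in eight of ten; this step is one of the counted; it lies below that span. When a further step of the class is taken up, its barrier in the gas phase plus 1.2 kcal/mol stands for the one in the conductor-like model of toluene; the margin on that is 0.5 kcal/mol, the farthest that the span runs from its median; such a margin leaves the continuum model's own error aside. Carried out on this step, the rule gives 3.3 kcal/mol plus 1.2 kcal/mol, that is 4.5 kcal/mol, while the conductor-like model of toluene gives 3.9 kcal/mol, and that leaves 0.6 kcal/mol, outside the margin; with nothing added the gap would be the same, 0.6 kcal/mol.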